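`CCO[C:5]1=[CH:8][C:3](=O)[CH2:2]1`

An ethoxy group sits on C5 and a carbonyl oxygen on C3 in `CCO[C:5]1=[CH:8][C:3](=O)[CH2:2]1`; C8 carries a single hydrogen and lies between those two atoms, and C2, a methylene, links C3 to C5 on the other side. The ring as drawn has four atoms. Across the arrow stands `CCO[C:5]([CH:8]=[C:3]=O)=[CH2:2]`, an open chain: the ethoxy group is still on C5, the oxygen is still on C3, and C2 is now a terminal methylene on C5. Reading the two drawings against each other, C3-C2 breaks, C3-C8 rises to a double bond, C5-C2 rises to a double bond, and C8-C5 drops to a single bond.

As drawn, from left to right, this step is an electrocyclic ring opening of a cyclobutenone to a vinylketene.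

How high is the saddle point of this opening? Which number may carry the name of barrier, once zero-point energy, enthalpy and free energy each stand in for the electronic energy? How far does the figure move when the geometries stay and the electronic method changes? And where does the step end, relative to its start?

To put a figure on the saddle point, a convention is needed: the level is ωB97M-V/def2-TZVP//B3LYP-D3(BJ)/def2-SVP in the gas phase, the energies are given in electronic energy and a barrier is counted from the reactant at its lowest located minimum, unless something else is named. On that convention the opening has a barrier of 27.2 kcal/mol at ωB97M-V/def2-TZVP//B3LYP-D3(BJ)/def2-SVP in the gas phase, in electronic energy, above the reactant at its lowest located minimum.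

With the zero-point correction the step has a barrier of 25.6 kcal/mol at ωB97M-V/def2-TZVP//B3LYP-D3(BJ)/def2-SVP in the gas phase, in electronic energy with zero-point energy, above the reactant at its lowest located minimum. Enthalpy gives the step a barrier of 25.5 kcal/mol at ωB97M-V/def2-TZVP//B3LYP-D3(BJ)/def2-SVP in the gas phase, in enthalpy, above the reactant at its lowest located minimum. Passing on to free energy, the calculation arrives at a barrier of 25.7 kcal/mol at ωB97M-V/def2-TZVP//B3LYP-D3(BJ)/def2-SVP in the gas phase, in free energy (harmonic, 1 atm), above the reactant at its lowest located minimum. Turning to the treatment of the low modes leads to a barrier of 25.6 kcal/mol at ωB97M-V/def2-TZVP//B3LYP-D3(BJ)/def2-SVP in the gas phase, in free energy (low modes after Grimme, 1 atm), above the reactant at its lowest located minimum.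

The standard state is the reference to which the free energy of each species is referred, a fixed pressure for a gas and a fixed molar concentration for a dissolved species.

Under the molar standard state the harmonic free energy comes to a barrier of 25.7 kcal/mol at ωB97M-V/def2-TZVP//B3LYP-D3(BJ)/def2-SVP in the gas phase, in free energy (harmonic, 1 M), above the reactant at its lowest located minimum, and the low-mode version comes to a barrier of 25.6 kcal/mol at ωB97M-V/def2-TZVP//B3LYP-D3(BJ)/def2-SVP in the gas phase, in free energy (low modes after Grimme, 1 M), above the reactant at its lowest located minimum. The same passage from electronic to free energy can also be followed at the level of the geometries, where the barrier, counted from the reactant at its lowest located minimum, falls by 1.5 kcal/mol when free energy (harmonic, 1 atm) takes the place of electronic energy at B3LYP-D3(BJ)/def2-SVP in the gas phase.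

What of the electronic method itself? Level after level on the same structures (the saddle point and the minima on both sides, from B3LYP-D3(BJ)/def2-SVP), the barrier in electronic energy above the reactant at its lowest located minimum in the gas phase reads 24.0 kcal/mol at B3LYP-D3(BJ)/def2-SVP, 26.9 kcal/mol at M06-2X/def2-TZVP, 26.3 kcal/mol at PBE0-D3(BJ)/def2-TZVP and 27.2 kcal/mol at ωB97M-V/def2-TZVP. Measured against the level that supplied the geometries, from B3LYP-D3(BJ)/def2-SVP to M06-2X/def2-TZVP//B3LYP-D3(BJ)/def2-SVP the barrier, counted from the reactant at its lowest located minimum, rises by 2.9 kcal/mol; both barriers are in electronic energy in the gas phase. The second comparison runs the same way: from B3LYP-D3(BJ)/def2-SVP to PBE0-D3(BJ)/def2-TZVP//B3LYP-D3(BJ)/def2-SVP the barrier, counted from the reactant at its lowest located minimum, rises by 2.3 kcal/mol; both barriers are in electronic energy in the gas phase.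

What remains is where the step leads, the vinylketene `C=C(C=C=O)OCC`. The opening ends with a reaction energy of 6.7 kcal/mol at B3LYP-D3(BJ)/def2-SVP in the gas phase, in electronic energy, between the minima at the two ends of the path. The same opening ends with a reaction energy of 8.4 kcal/mol at ωB97M-V/def2-TZVP//B3LYP-D3(BJ)/def2-SVP in the gas phase, in electronic energy, between the minima at the two ends of the path.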